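Which groups sit at the reacting atoms? Read them off this drawing with me: `Fc1ccccc1[C:1](=[O:7])/[CH:5]=[CH:8]\[O:6][SiH3:9]>>Fc1ccccc1/[C:1]([O:7][SiH3:9])=[CH:5]/[CH:8]=[O:6]`. As drawn, from left to right, this step is a 1,5-shift of a silyl group between the two oxygens of a silyl enol ether of a 1,3-dicarbonyl compound. On the left, C1 is a ketone carbon: it carries O7 as its carbonyl oxygen and a phenyl ring with a fluorine on the ring carbon next to the point of attachment. C1 is joined to C5, and C5 is doubly bonded to C8; each of these two carbons bears one hydrogen. C8 carries O6, and O6 carries Si9, a silicon with three hydrogens. What changes at silicon? The O6-Si9 bond breaks and the O7-Si9 bond forms: Si9 passes from O6 to O7. And the chain between the two oxygens? C8-O6 rises to a double bond, which makes C8 an aldehyde carbon, and C5-C8 drops to a single bond. C1-C5 rises to a double bond, and O7-C1 drops to a single bond. As its zero a barrier has the reactant at its lowest located minimum; a solvent model enters by single points alone, on the geometries optimised in the gas phase; barriers are told in electronic energy, at B3LYP-D3(BJ)/def2-SVP. This step's barrier is 4.0 kcal/mol in a conductor-like polarizable continuum model of acetonitrile and 3.8 kcal/mol in the SMD (solvation model based on density) continuum model of acetonitrile; that makes a shift of -0.2 kcal/mol. Among the steps counted for the class, 171 in all, the shift of the barrier has -0.2 kcal/mol as its median and -0.3 kcal/mol to -0.2 kcal/mol as the span of eight in ten; this step is one of the counted; it lies at the upper edge of that span. Should a further step of the class come up, its barrier in the conductor-like model of acetonitrile less 0.2 kcal/mol stands for the one in the SMD model of acetonitrile, plus or minus 0.1 kcal/mol, the farthest that the span runs from its median; the margin speaks of the shift alone and leaves open whether either model is right. For the step at hand, 4.0 kcal/mol less 0.2 kcal/mol gives 3.8 kcal/mol, the very value computed in the SMD model of acetonitrile, to the tenth; without the 0.2 kcal/mol of the rule the gap is 0.2 kcal/mol.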